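`C[Si:9](C)(C)[N:2](c1cccc(Cl)c1)[CH:7]=[O:5]`

Let me read the drawing. N2 carries three groups: the silyl group through Si9, an aryl ring with a chlorine in the meta position, and the formyl carbon C7. Si9 bears three methyl groups. C7 bears one hydrogen and a double bond to O5. O5 has no other partner in the reactant.

Here is the step: `C[Si:9](C)(C)[N:2](c1cccc(Cl)c1)[CH:7]=[O:5]>>C[Si:9](C)(C)[O:5]/[CH:7]=[N:2]/c1cccc(Cl)c1`.

Si9-O5 forms and Si9-N2 breaks. N2-C7 rises to a double bond, and C7-O5 drops to a single bond. That is my list of changes, and I commit to it. The step drawn here, read from left to right, is a 1,3-shift of a silyl group from nitrogen to oxygen.

What should happen, going by the structures alone? The forecaster reasoned that silicon would readily expand its coordination. It pictured Si9 bridged between N2 and O5 at the saddle point. The forecaster argued that both bonds would be partly present there. The forecaster concluded that the two bond changes should run together in a single stage. It reasoned that the long bonds to silicon would ease the cyclic transition state, and it guessed a value for the barrier on those grounds. The forecaster thought that strong silicon-oxygen bonding would leave the two ends of the path close in energy. The transition state should then sit central, with the two bonds changing synchronously.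

Time to test that. Energies are given in electronic energy at B3LYP-D3(BJ)/def2-SVP in the gas phase, unless something else is named, and a barrier is counted from the minimum at the reactant end of the path. Bond orders are Wiberg bond orders in the IAO basis and charges are IAO charges.

My eye goes to Si9 and its bonds to O5 and N2: at 25% of the stretch of the path in which the bonds change the electronic energy at B3LYP-D3(BJ)/def2-SVP in the gas phase is 17.8 kcal/mol above the minimum at the reactant end of the path, with Si9-O5 at 2.26 Å (bond order 0.21), Si9-N2 at 1.98 Å (0.57).

Where does the transition state lie? The transition state lies at 39% of the stretch of the path in which the bonds change. On its position, the blind forecast that the transition state would be central holds: judged by how far the bond changes have come, the transition state is central.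

How high does it stand? That saddle point carries a barrier in electronic energy above the minimum at the reactant end of the path at B3LYP-D3(BJ)/def2-SVP in the gas phase that comes to 20.1 kcal/mol. Alongside it stands a barrier in electronic energy above the minimum at the reactant end of the path at ωB97M-V/def2-TZVP//B3LYP-D3(BJ)/def2-SVP in the gas phase that comes to 18.6 kcal/mol. The blind forecast of 21.0 kcal/mol for the barrier in electronic energy above the minimum at the reactant end of the path at B3LYP-D3(BJ)/def2-SVP in the gas phase was 0.9 kcal/mol too high, which counts as a hit.

Turning to the sequence: the blind forecast that the two bonds would change together along the path is left without a verdict here. The forecast that the path would run in one stage holds: the path has a single stage.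

I return to Si9-N2 and Si9-O5: at 76% of the stretch of the path in which the bonds change the electronic energy at B3LYP-D3(BJ)/def2-SVP in the gas phase is 12.1 kcal/mol above the minimum at the reactant end of the path, with Si9-O5 at 1.80 Å (bond order 0.62), Si9-N2 at 2.48 Å (0.13).

At 76% of that stretch the path is not yet at its end: the energy there lies 9.9 kcal/mol above the minimum at the product end of the path. The calculation gives a 2.2 kcal/mol reaction energy in electronic energy between the minima at the two ends of the path at B3LYP-D3(BJ)/def2-SVP in the gas phase.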